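`[H]/N=C1\OC[C@@H:7]1[NH2:9]`

N9-H7 is to be made and C7-H7 is to be broken in `[H]/N=C1\OC[C@@H:7]1[NH2:9]>>N=C1OC[C-:7]1[NH3+:9]`. A class here gathers steps in which the same bonds change; in this step a hydrogen-nitrogen bond forms and a carbon-hydrogen bond breaks; its fellow members are steps that start from one molecule, from two public data sets, recomputed here. Membership goes by the changing bonds and by which of them share an atom, not by what else the molecule bears; the largest member has 9 non-hydrogen atoms. The reactant is built on a four-membered ring of three carbons and one oxygen. The ring oxygen is bonded on one side to a methylene carbon and on the other to a ring carbon that carries an exocyclic imine, whose nitrogen bears one hydrogen. C7 is the ring atom between the methylene carbon and the imine carbon. It is a stereocentre, and its four substituents are those two ring carbons, H7 and N9. N9 is the nitrogen of a primary amino group, neutral as drawn, with two hydrogens of its own. C7 and N9 are directly bonded, and the two changing bonds share H7, which passes from C7 to the neighbouring N9. In the product, C7 bears no hydrogen and a formal negative charge, and N9 bears three hydrogens and a formal positive charge. In this class one molecule passes through the saddle point; level, geometries and harmonic frequencies: B3LYP-D3(BJ)/def2-SVP, gas phase; both barriers count from the minimum at the reactant end of the path. To the electronic barrier is added the change in zero-point energy, the energy that a molecule's vibrations keep even at absolute zero. This step's barrier is 74.3 kcal/mol in electronic energy and 70.5 kcal/mol with zero-point energy: a correction of -3.8 kcal/mol. 197 steps counted for the class: a median correction of -3.7 kcal/mol, four in five between -4.3 kcal/mol and -3.2 kcal/mol; this step's correction lies inside that range. With 3.7 kcal/mol taken off, the electronic barrier met the barrier with zero-point energy within 0.6 kcal/mol in at least four of five counted steps; the same serves for a further step of the class. 74.3 kcal/mol less 3.7 kcal/mol leaves 70.6 kcal/mol; computed: 70.5 kcal/mol; the gap, 0.1 kcal/mol, lies inside the margin.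

How often such an estimate holds was counted on some computed cases of the class; for further cases it may hold less often.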